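`C[C@@H:2]1[CH:7]=[C:5](c2ccccn2)[CH2:4][N:6]=[N:3]1>>C/[CH:2]=[CH:7]\[C:5](c1ccccn1)=[CH2:4].[N:6]#[N:3]`

`COC(OC)[C:5]1=[CH:7][C@@H:2](C)[N:3]=[N:6][CH2:4]1>>COC(OC)[C:5](/[CH:7]=[CH:2]\C)=[CH2:4].[N:3]#[N:6]`

As drawn, from left to right, either reaction is a retro-Diels-Alder loss of dinitrogen from a 3,6-dihydropyridazine to a diene.

The 2-pyridyl member and the dimethoxymethyl member are built on one six-membered ring of four carbon atoms and two adjacent nitrogen atoms. In both, N3 and N6 are joined by a double bond, N6 carries the methylene carbon C4, C4 is bonded to C5, C5 is double-bonded to C7, and C2, which bears a methyl group and a hydrogen, closes the ring between C7 and N3. Two bonds break in each reaction, C2-N3 and C4-N6, and no new bond joins atoms that were apart. C2-C7 rises to a double bond, as does C5-C4, C7-C5 drops to a single bond, and N6-N3 rises to a triple bond. The one group that is changed stands on C5: a pyridine ring attached through the carbon next to its nitrogen in the 2-pyridyl member, and a carbon bearing two methoxy groups and a hydrogen in the dimethoxymethyl member. C5 is an end of neither breaking bond; it is bonded directly to C4, and C7 separates it from C2. The products are dinitrogen, from N3 and N6, and an open-chain diene with C4 as its methylene end, the changed group on C5 and the methyl group on C2.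

One set of geometries, from B3LYP-D3(BJ)/def2-SVP, serves both levels; for either member a barrier is the height above the reactant at its lowest located minimum; all barriers here are electronic energies in the gas phase; gaps of 1.0 kcal/mol or less are left uncalled. At B3LYP-D3(BJ)/def2-SVP the barrier is 14.8 kcal/mol for the 2-pyridyl member and 13.7 kcal/mol for the dimethoxymethyl member; the dimethoxymethyl member's is the lower by 1.1 kcal/mol. At B3LYP-D3(BJ)/def2-TZVP one finds a barrier of 13.2 kcal/mol for the 2-pyridyl member and of 12.9 kcal/mol for the dimethoxymethyl member; with 0.3 kcal/mol between the two, the barriers are too close to call. The barriers move by -1.6 kcal/mol for the 2-pyridyl member and by -0.8 kcal/mol for the dimethoxymethyl member between B3LYP-D3(BJ)/def2-SVP and B3LYP-D3(BJ)/def2-TZVP; the gap, the dimethoxymethyl member's barrier less the 2-pyridyl member's, goes from -1.1 kcal/mol to -0.3 kcal/mol: a move of 0.8 kcal/mol. With 315 pairs of 253 reactions of this class counted, the same change of level moves a barrier by 1.6 kcal/mol in the median and a pair's gap by 0.3 kcal/mol, sizes without sign; eight of ten gaps move by 0.7 kcal/mol or less; 144 of the pairs have a gap that is called at B3LYP-D3(BJ)/def2-SVP: at B3LYP-D3(BJ)/def2-TZVP the order is kept in 123 of these, turned round in none and too close to call in 21; this pair is one of those counted. If a further pair of this class is in question, the gap at B3LYP-D3(BJ)/def2-TZVP is estimated as the gap at B3LYP-D3(BJ)/def2-SVP, plus or minus 0.7 kcal/mol in eight cases of ten; a single barrier is another matter: its median move, 1.6 kcal/mol, is at least twice the gap's, 0.3 kcal/mol; how true either level is lies outside these numbers. For this pair the gap's move is 0.8 kcal/mol: beyond the 0.7 kcal/mol that covers eight cases of ten; and the order that is called at B3LYP-D3(BJ)/def2-SVP cannot be called at B3LYP-D3(BJ)/def2-TZVP.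

How often such an estimate holds was counted on some computed cases of the class; for further cases it may hold less often.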